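Take nothing on trust, and begin with what is drawn: `C=C(C)[C@@H]1CC[C@]2(C1)[C@H](C)C[C@H](O)C[C@@H]2/[CH:7]=[N:5]/c1ccc(F)cc1.O=[C:1]([C@H]1CCC[N:11]1[C:3]1=[CH:8]COCC1)[OH:2]>>C=C(C)[C@@H]1CC[C@]2(C1)[C@H](C)C[C@H](O)C[C@@H]2[C@@H:7]([NH:5]c1ccc(F)cc1)[C@@H:8]1COCC/[C:3]1=[N+:11]1\CCC[C@@H]1[C:1](=O)[O-:2]`. In the substrate, C7 is the imine carbon; it carries one hydrogen and a ring carbon of the polycyclic frame. Its double-bond partner N5 carries a fluorophenyl ring. In the pyranone proline enamine, C3 carries N11, the nitrogen of the proline ring, and C3 is double-bonded to C8. C8 carries one hydrogen and belongs to a six-membered ring with one oxygen atom, and a methylene group links C8 to that oxygen. The carboxylic acid group sits on the proline ring carbon next to N11: C1 is its carbon, O2 its hydroxyl oxygen, H2 its acidic hydrogen. The numbers come from OrbMol v2, a neural network potential.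

The drawing shows an addition of a proline enamine to an imine.

Compare the two sides. C7-C8 forms, N5-H2 forms, and H2-O2 breaks. C3-C8 drops to a single bond, N11-C3 rises to a double bond, and C7-N5 drops to a single bond. The product carries a positive charge on N11 and a negative charge on O2.

What has to be known? How close are C7 and C8 at the saddle point? Is H2 nearer to O2 or to N5 in that structure? The calculation finds lengths of 2.28 Å for C7-C8 and 1.05 Å for N5-H2 and 1.65 Å for H2-O2 at the transition state.

Those lengths mean little without their references. What are they to be set against? The computed structures supply H2-O2 measuring 0.99 Å at the reactant end of the path, with C7-C8 measuring 1.58 Å at the product end of the path and N5-H2 measuring 1.02 Å.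

How much bonding do the contacts at the saddle point carry? One convention comes in here: bond orders are Wiberg's, from GFN2-xTB. For the carbon-carbon contact the calculation yields a bond order of 0.31 for C7-C8 at the transition state. On the hydrogen, a bond order of 0.80 for N5-H2 stands beside a bond order of 0.09 for H2-O2.

And the bonds that change order without forming or breaking? The enamine part shows a bond order of 1.41 for C3-C8 beside a bond order of 1.35 for N11-C3. The imine and the acid group show a bond order of 1.42 for C7-N5 and a bond order of 1.43 for O2-C1.

How high is the saddle point, then? An energy means nothing until its convention is named: the zero is the separated molecules, the scale gas-phase electronic energy, unless said otherwise. The step comes with a barrier of 5.0 kcal/mol. Only one starting conformer was followed. The energy of the saddle point was lowered by three tenths of a kcal/mol, a correction fitted to DFT for this class.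

Where does the step finish? The computed answer is a reaction energy of -11.3 kcal/mol, between the separate, relaxed molecules of the two sides. The potential stands in for ωB97M-V/def2-TZVPD.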